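`C/[CH:2]=[CH:7]/[CH:6]=[CH2:3].COC[CH:9]=[S:1]`

We begin with the ring of six atoms in which the bonds change, S1, C9, C2, C7, C6 and C3, and we write on the board the reaction that closes it: `C/[CH:2]=[CH:7]/[CH:6]=[CH2:3].COC[CH:9]=[S:1]>>COC[C@@H:9]1[C@@H:2](C)[CH:7]=[CH:6][CH2:3][S:1]1`. As drawn, from left to right, this step is a hetero-Diels-Alder reaction of a diene with a thiocarbonyl compound. Partner A is `[CH2:3]=[CH:6]/[CH:7]=[CH:2]/C`, which bears C2, C3, C6 and C7, and partner B is `COC[CH:9]=[S:1]`, which bears S1 and C9.

Let us read the drawing slowly. C2-C9 forms, and C3-S1 forms. C9-S1 drops to a single bond. C2-C7 drops to a single bond, C6-C3 drops to a single bond, and C7-C6 rises to a double bond. Now the neighbours of the reacting atoms: C2 carries a methyl group, C3 is a methylene end, and C9 carries the methoxymethyl group. The ring therefore closes between a substituted carbon pair on one side and a methylene end and sulfur on the other.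

That leaves us several open questions. How long are the two new contacts at the saddle point? How far has each bond come? Which way do electrons move? What does it cost to bend each partner into shape? How high is the climb, and where does the step end?

We take the geometry to begin with. The calculation locates an exo transition state, with methoxymethyl as the reference group, and its optimised structure has C2-C9 at 2.37 Å and C3-S1 at 2.39 Å at the transition state. For comparison, the finished ring has a C2-C9 distance of 1.55 Å at the product end of the path and a C3-S1 distance of 1.85 Å.

To say how far each bond has come, we need a definition: by bond order is meant the Wiberg bond order in the IAO basis, by charge the IAO charge, at B3LYP-D3(BJ)/def2-SVP. The bond order of C3-S1 at the transition state, 0.40, is larger than that of C2-C9, 0.32. In terms of progress, C2-C9 has made 32% of its change in bond order at the transition state, and C3-S1 has made 40% of its change in bond order. Around the old framework of partner A we find C2-C7 with a bond order of 1.51, C7-C6 with a bond order of 1.36 and C6-C3 with a bond order of 1.49. The thiocarbonyl bond of partner B stands as C9-S1 with a bond order of 1.52. Where does that place the saddle point between the two ends? On average the two forming bonds stand at 36% of their change in bond order, and this is an early transition state. And the shape of the path? The path has a single stage.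

Which partner gives electrons? We look at the frontier orbitals: the gap from the HOMO of partner B to the LUMO of partner A at B3LYP-D3(BJ)/def2-SVP, 5.4 eV, is larger than the gap from the HOMO of partner A to the LUMO of partner B at B3LYP-D3(BJ)/def2-SVP, 3.8 eV. Turning to the charges, partner A has given up 0.13 e of charge at the transition state, and partner B has taken up 0.13 e of charge at the transition state.

Now for the energies. The setting, unless another is named: electronic energy, ωB97M-V/def2-TZVP//B3LYP-D3(BJ)/def2-SVP, the gas phase, with a barrier measured from the separated molecules. For the climb, the calculation gives a barrier of 10.7 kcal/mol in electronic energy above the separated molecules at ωB97M-V/def2-TZVP//B3LYP-D3(BJ)/def2-SVP in the gas phase. What does the bending cost each partner? The electronic distortion energy of partner B at B3LYP-D3(BJ)/def2-SVP in the gas phase, 6.9 kcal/mol, is smaller than that of partner A, 16.0 kcal/mol. Split into its parts, the 16.0 kcal/mol of electronic energy to distort partner A, the 6.9 kcal/mol of electronic energy to distort partner B and the electronic interaction energy of -19.2 kcal/mol between them add up to the barrier of 3.7 kcal/mol in electronic energy above the separated molecules at B3LYP-D3(BJ)/def2-SVP in the gas phase. Where does the step end? We close the board with a reaction energy of -44.4 kcal/mol in electronic energy between the separate, relaxed molecules of the two sides at ωB97M-V/def2-TZVP//B3LYP-D3(BJ)/def2-SVP in the gas phase.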